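`C1C[N+:6]([O-:3])=[CH:2]C1.C[C:5](C)=[CH:9][N+](=O)[O-]`

Two methyl groups sit on C5 of the alkene in every member of this series, and C9 carries one hydrogen and the group that varies. The partner does not vary: it is the cyclic nitrone `C1C[N+:6]([O-:3])=[CH:2]C1`, a ring of five atoms in which N6 bears O3 and is double-bonded to C2. The nitro member shows the reaction as drawn: `C1C[N+:6]([O-:3])=[CH:2]C1.C[C:5](C)=[CH:9][N+](=O)[O-]>>C[C:5]1(C)[O:3][N:6]2CCC[C@@H:2]2[C@H:9]1[N+](=O)[O-]`. Two bonds form, C2-C9 and O3-C5. C2-N6 drops to a single bond, and C9-C5 drops to a single bond. The product is bicyclic, its new ring of five atoms holding O3, C5, C9, C2 and N6.

The members differ in the group on C9, the carbon that takes the new bond to C2. In the nitro member `C[C:5](C)=[CH:9][N+](=O)[O-]` and the trifluoroacetyl member `C[C:5](C)=[CH:9]C(=O)C(F)(F)F`, the atom attached to C9 itself carries a double bond to oxygen. The cyanomethyl member `C[C:5](C)=[CH:9]CC#N` and the trifluoromethyl member `C[C:5](C)=[CH:9]C(F)(F)F` attach a saturated carbon to C9: a methylene that holds the cyano group in the one, a carbon with three fluorines in the other. In the trifluoromethoxy member `C[C:5](C)=[CH:9]OC(F)(F)F` an oxygen stands on C9 and bears the trifluoromethyl group.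

The forecaster reasoned that the electronic effect of the group on C9 should order the barriers. The forecaster expected that the nitro member would have the lowest barrier because that group should accept charge at C9 by conjugation. It reasoned that the trifluoroacetyl member would come next because that group should be almost as strong a conjugating acceptor. It judged that the trifluoromethyl member would come after these two because that group should withdraw only inductively. It expected that the trifluoromethoxy member would lie somewhat above the trifluoromethyl member because the oxygen lone pair should partly donate back into the alkene. It argued that the cyanomethyl member would have the highest barrier because a saturated carbon should insulate the cyano group from C9.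

Turning to the energies, unless the sentence names something else, read every energy as electronic energy at ωB97M-V/def2-TZVP on geometries from B3LYP-D3(BJ)/def2-SVP in the gas phase and every barrier as measured from the separated molecules. The members are compared by their exo transition states, and the endo ones are left out. The blind forecast that the barriers would rise in the order the nitro member, the trifluoroacetyl member, the trifluoromethyl member, the trifluoromethoxy member and the cyanomethyl member does not hold: in rising order of the barrier in electronic energy above the separated molecules at ωB97M-V/def2-TZVP//B3LYP-D3(BJ)/def2-SVP in the gas phase: the trifluoroacetyl member, 3.2 kcal/mol; the nitro member, 4.9 kcal/mol; the trifluoromethyl member, 8.8 kcal/mol; the cyanomethyl member, 11.2 kcal/mol; the trifluoromethoxy member, 13.1 kcal/mol. The calculation gives a range of 9.9 kcal/mol between the lowest and the highest value of the barrier in electronic energy above the separated molecules at ωB97M-V/def2-TZVP//B3LYP-D3(BJ)/def2-SVP in the gas phase in the series.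

Does the reaction energy go along with the barrier here? Across the five members, in rising order of the reaction energy in electronic energy between the separate, relaxed molecules of the two sides at ωB97M-V/def2-TZVP//B3LYP-D3(BJ)/def2-SVP in the gas phase: the cyanomethyl member, -36.9 kcal/mol, and the trifluoromethyl member, -36.8 kcal/mol, and the nitro member, -36.3 kcal/mol, and the trifluoromethoxy member, -36.2 kcal/mol, about the same; the trifluoroacetyl member, -31.8 kcal/mol.

By bond order is meant the Wiberg bond order in the IAO basis, by charge the IAO charge, at B3LYP-D3(BJ)/def2-SVP. How far has C2-C9 come at the transition state? In rising order of the share of its change in bond order that C2-C9 has made at the transition state: the trifluoroacetyl member, 31%; the nitro member, 37%, and the trifluoromethyl member, 38%, and the cyanomethyl member, 42%, and the trifluoromethoxy member, 42%, about the same. For the bond to oxygen, in rising order of the share of its change in bond order that O3-C5 has made at the transition state: the cyanomethyl member, 38%, and the trifluoromethoxy member, 38%, and the trifluoromethyl member, 40%, about the same; the nitro member, 50%; the trifluoroacetyl member, 58%. Among single members, O3-C5 is further along than C2-C9 at the transition state of the trifluoroacetyl member, and the transition state of the trifluoroacetyl member is central. In the same terms, at the transition state of the trifluoromethyl member, O3-C5 and C2-C9 are about equally far along, and the transition state of the trifluoromethyl member is early.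

Now the charge on C9. In rising order of the charge on C9 at the transition state: the trifluoroacetyl member, -0.30 e, and the trifluoromethyl member, -0.28 e, about the same; the cyanomethyl member, -0.20 e, and the nitro member, -0.19 e, about the same; the trifluoromethoxy member, -0.04 e. Does this charge go along with the barrier from member to member?

Among the five members, in seven of the eight pairs that differ in both, the lower barrier in electronic energy above the separated molecules at ωB97M-V/def2-TZVP//B3LYP-D3(BJ)/def2-SVP in the gas phase goes with the more negative charge on C9 at the transition state, in the other one with the less negative; in two further pairs the barrier differs though that charge does not.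

Next comes C5. The optimised structures show C5 with a charge of 0.15 e at the transition state of the nitro member, C5 with a charge of 0.19 e at the transition state of the trifluoroacetyl member and C5 with a charge of 0.10 e at the transition state of the cyanomethyl member. The remaining two show C5 with a charge of 0.13 e at the transition state of the trifluoromethyl member and C5 with a charge of 0.09 e at the transition state of the trifluoromethoxy member. Does the charge on C5 go along with the barrier?

Among the five members, in every pair that differs in both, the lower barrier in electronic energy above the separated molecules at ωB97M-V/def2-TZVP//B3LYP-D3(BJ)/def2-SVP in the gas phase goes with the more positive charge on C5 at the transition state; in two further pairs the barrier differs though that charge does not.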